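Which bonds have to be made and which broken in `C1CC1[NH2+:1][BH3-:9].C[CH:8]=[O:4]>>C1CC1[NH:1][BH2:9].C[CH2:8][OH:4]`?

The step drawn here, read from left to right, is a transfer of two hydrogens from an amine borane to a carbonyl group. Two bonds form, H1-O4 and H9-C8, and two break, H1-N1 and B9-H9. Start on the left with `[BH3-:9][NH2+:1]C1CC1`, the borane adduct of cyclopropylamine: N1 bears the ring of three carbons, H1 and a second hydrogen, and it is bonded to B9, which holds H9 and two further hydrogens. N1 is drawn with a formal plus charge, B9 with a formal minus charge. Its partner `C[CH:8]=[O:4]` is acetaldehyde, where C8 carries a methyl group and one hydrogen and is double-bonded to O4. On the right, C8-O4 drops to a single bond. The products are ethanol, `CCO`, and `[BH2:9][NH:1]C1CC1`, in which N1 and B9 carry no formal charge and B9 holds two hydrogens.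

The zero of every barrier is the separated molecules; the barriers told here are electronic energies, all at B3LYP-D3(BJ)/def2-SVP; no structure was relaxed in a solvent model: each such model acts on the gas-phase geometries as they are. From a conductor-like polarizable continuum model of acetonitrile to the SMD (solvation model based on density) continuum model of acetonitrile this step's barrier goes from 5.9 kcal/mol to 7.1 kcal/mol, and the shift is +1.2 kcal/mol. Taking the 292 counted steps of the class together, the median shift of the barrier is +1.4 kcal/mol; eight of ten lie between +1.1 kcal/mol and +1.6 kcal/mol; this step belongs to those counted and lies within that span. Should a further step of the class come up, the estimate of the barrier in the SMD model of acetonitrile is the value in the conductor-like model of acetonitrile plus 1.4 kcal/mol, in most cases within 0.3 kcal/mol, the farthest that the span runs from its median; the margin is on the shift alone, not on how true either model is. Taking this step as the case, 5.9 kcal/mol plus 1.4 kcal/mol is 7.3 kcal/mol; the barrier computed in the SMD model of acetonitrile is 7.1 kcal/mol, and that leaves 0.2 kcal/mol, inside the margin; the barrier in the conductor-like model of acetonitrile, left as it is, lies 1.2 kcal/mol from the value computed in the SMD model of acetonitrile.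

How often such an estimate holds was counted on some computed cases of the class; for further cases it may hold less often.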